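Two new bonds have to be made in `[CH2:1]=[S+:5][O-:7].C/[CH:6]=[CH:4]\c1cccc(C#N)c1>>C[C@H:6]1[O:7][S:5][CH2:1][C@H:4]1c1cccc(C#N)c1`: C1-C4 and O7-C6. The step drawn here, read from left to right, is a 1,3-dipolar cycloaddition of a sulfine (a thiocarbonyl oxide) to an alkene. On the left stand two molecules. The sulfine `[CH2:1]=[S+:5][O-:7]` is a chain of three atoms, the methylene carbon C1, the sulfur S5 and the oxygen O7, drawn with a double bond C1-S5, a formal positive charge on S5 and a formal negative charge on O7. The alkene `C/[CH:6]=[CH:4]\c1cccc(C#N)c1` has its double bond between C4 and C6. C6 carries a methyl group and one hydrogen; C4 carries one hydrogen and a benzene ring with a cyano group in the meta position, and the methyl group and the benzene ring stand cis across the double bond. On the right stands one neutral molecule, `C[C@H:6]1[O:7][S:5][CH2:1][C@H:4]1c1cccc(C#N)c1`, with a saturated five-membered ring that runs C1, S5, O7, C6, C4 and back to C1. C4 and C6 are its two stereocentres, each drawn with a defined configuration. No bond breaks as drawn. C1-S5 drops to a single bond, C4-C6 drops to a single bond, and both formal charges are gone. The comparison is of electronic energies in the gas phase; by reaction energy is meant the difference between the separate, relaxed molecules of the two sides; the two levels differ in how the energy is computed, not in the structures: the geometries are those of B3LYP-D3(BJ)/def2-SVP. This step's reaction energy reads -38.3 kcal/mol at B3LYP/def2-SVP and -46.6 kcal/mol at B3LYP-D3(BJ)/def2-SVP; that is a shift of -8.3 kcal/mol. For this class (512 counted steps), the median shift is -9.6 kcal/mol, with eight of ten between -11.6 kcal/mol and -7.4 kcal/mol; this step, one of those counted, lies inside that span. With a further step of this class in hand, the class's rule gives that step's reaction energy at B3LYP-D3(BJ)/def2-SVP as the one at B3LYP/def2-SVP less 9.6 kcal/mol, allowing 2.2 kcal/mol, as far as that span reaches from the median; what the margin covers is the shift's spread among the counted steps, not the error of either level. On this step: -38.3 kcal/mol less 9.6 kcal/mol gives -47.9 kcal/mol, against -46.6 kcal/mol at B3LYP-D3(BJ)/def2-SVP; the difference, 1.3 kcal/mol, is inside the margin. The def2-SVP basis is too small for the bonds of oxidised sulfur. This step's reaction energy is better taken from ωB97M-V/def2-TZVP, which on the same geometries gives -38.2 kcal/mol.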